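The forecaster could see the drawn structures, the list of bonds that change and the method to be used; it could see no energy, no distance and no charge from the calculation. The starting material `C=[C:4]1[C-:8](C)[C@@H:3](C)[NH2+:1]1` is a four-membered ring made of N1, C3, C8 and C4. N1 carries two hydrogens and a formal positive charge, C8 carries a methyl group and a formal negative charge, and C4 bears a methylene group outside the ring. The product `C=[C:4](/[C:8](C)=[CH:3]\C)[NH2:1]` is an open chain. N1-C3 breaks, N1 stays on C4 as a neutral amino group, and C8-C3 rises to a double bond. No hydrogen moves.

The forecaster reasoned that the electron pair on C8 would push toward C3 while the pair of the breaking bond would settle on N1. It thought that a charged nitrogen should leave easily and that opening the small ring should help as well. It mistakenly thought that the negative charge was already spread over C8 and C4, when it is really shared between C8 and the methylene carbon outside the ring, and reasoned that the charge would simply extend to C3 as the bond stretched. The forecaster judged the neutral conjugated product to be a better place for the electrons than the separated charges of the ring. It therefore expected the climb to be small. It expected a transition state that would come soon on the way, with the breaking bond stretched only somewhat beyond its resting length.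

Now the geometry. The calculation gives N1-C3 measuring 1.54 Å at the reactant end of the path and N1-C3 measuring 1.83 Å at the transition state. The saddle point carries a single imaginary frequency of 638i cm-1, and along the path the bonds change in one stage. A word on the bookkeeping of electrons: the charges are IAO charges and the bond orders are of Wiberg's kind, in the IAO basis, at B3LYP-D3(BJ)/def2-SVP. By that count the calculation finds N1-C3 with a bond order of 0.61 at the transition state, C8-C3 with a bond order of 1.21 and C4-C8 with a bond order of 1.31. In terms of progress, N1-C3 has made 32% of its change in bond order. For the nitrogen the calculation gives -0.21 e on N1 at the reactant end of the path and -0.32 e on N1 at the transition state. For the carbon it leaves, the values are 0.04 e on C3 at the reactant end of the path and 0.06 e on C3 at the transition state.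

Next the question of how high the climb is. For what comes now, energies are given in electronic energy at ωB97M-V/def2-TZVP//B3LYP-D3(BJ)/def2-SVP in the gas phase, unless something else is named, and a barrier is counted from the minimum at the reactant end of the path. The calculation gives a barrier of 11.0 kcal/mol in electronic energy above the minimum at the reactant end of the path at ωB97M-V/def2-TZVP//B3LYP-D3(BJ)/def2-SVP in the gas phase. For the whole step it gives a reaction energy of -58.0 kcal/mol in electronic energy between the minima at the two ends of the path at ωB97M-V/def2-TZVP//B3LYP-D3(BJ)/def2-SVP in the gas phase.

That leaves the guesses, one by one. On the breaking bond: the blind forecast of 1.95 Å for N1-C3 at the transition state came out 0.12 Å too long, which counts as a hit. On where the saddle point lies along the way: the blind forecast that the transition state would be early holds: the transition state is early. On the energy: the blind forecast of 7.0 kcal/mol for the barrier in electronic energy above the minimum at the reactant end of the path at ωB97M-V/def2-TZVP//B3LYP-D3(BJ)/def2-SVP in the gas phase came out 4.0 kcal/mol too low.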